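`C[S@:4](=[O:9])[CH2:3][CH2:1]c1ccccn1`

Which bonds have to be made and broken among C1, C3, S4, O9 and H1 in `C[S@:4](=[O:9])[CH2:3][CH2:1]c1ccccn1>>C[S:4][OH:9].c1ccc([CH:1]=[CH2:3])nc1`, and what is each molecule on the two sides? As drawn, from left to right, this step is a sulfoxide syn elimination. H1-O9 has to be made, and H1-C1 and C3-S4 have to be broken. The left side is one molecule, the sulfoxide `C[S@:4](=[O:9])[CH2:3][CH2:1]c1ccccn1`: S4 carries a methyl group, O9 and the methylene carbon C3, and it is drawn with a defined configuration. C3 is bonded to C1, a second methylene carbon, and C1 carries H1 and a pyridine ring, attached at the ring carbon next to nitrogen. That ring has six atoms, one of them nitrogen. The right side holds two molecules. One is methanesulfenic acid, `C[S:4][OH:9]`, in which S4 carries the methyl group and O9, and O9 carries the former H1. The other is a vinylpyridine, `[CH2:3]=[CH:1]c1ccccn1`, with C1 as the vinyl carbon on the ring and C3 as the methylene end. H1 passes from C1 to O9, and S4 leaves C3. C1-C3 rises to a double bond. The sulfur-oxygen link is drawn double on the left and single on the right, and S4 bears no stereo mark on the right. By reaction energy is meant the difference between the separate, relaxed molecules of the two sides; one set of geometries, optimised at B3LYP-D3(BJ)/def2-SVP, serves both levels; the energies are electronic, in the gas phase. This step's reaction energy is 16.6 kcal/mol at M06-2X/def2-TZVP and 18.7 kcal/mol at ωB97M-V/def2-TZVP: the reaction energy shifts by +2.1 kcal/mol. In this class, with 87 steps counted, the shift has its median at +1.9 kcal/mol; +1.5 kcal/mol to +2.3 kcal/mol holds eight of ten; this step, one of those counted, lies inside that span. With a further step of this class in hand, the class's rule gives that step's reaction energy at ωB97M-V/def2-TZVP as the one at M06-2X/def2-TZVP plus 1.9 kcal/mol, usually to within 0.4 kcal/mol, that span's farthest reach from its median; that margin is on the change of level alone. On this step: 16.6 kcal/mol plus 1.9 kcal/mol gives 18.5 kcal/mol, where ωB97M-V/def2-TZVP gives 18.7 kcal/mol; the two values lie 0.2 kcal/mol apart, inside the margin.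

How often such an estimate holds was counted on some computed cases of the class; for further cases it may hold less often.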